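`CC(C)(C)[C:8](=[O:1])[Si:3](C)(C)C`

On the carbonyl carbon C8 of the reactant in `CC(C)(C)[C:8](=[O:1])[Si:3](C)(C)C>>CC(C)(C)[C:8][O:1][Si:3](C)(C)C` sit two groups: a tert-butyl group and a silicon atom, Si3. C8 carries no hydrogen. The carbon of the tert-butyl group that is joined to C8 bears three methyl groups, and Si3 bears three methyl groups as well. O1 is joined to C8 alone, by a double bond, and carries no other group. Si3 and O1 are both neighbours of C8, which places them one atom apart in the drawing. Reactant and product hold the same atoms, one molecule going over into one molecule. In the single step drawn, Si3 moves across from C8 to O1: the Si3-O1 bond forms, the Si3-C8 bond breaks, and C8-O1 drops to a single bond. The product is a carbene: C8 now bears only the tert-butyl group and O1, and O1 now bears Si3. As drawn, this reaction is a 1,2-shift of silicon from carbon to oxygen in an acylsilane; a card (the numbers of one class's reactions, counted together) of that class is counted over 48 such reactions that we have computed ourselves; all of them start from an acylsilane with three hydrogens or three methyl groups on silicon, or an acetylsilane with two hydrogens and a carbon group on silicon. A barrier counts from the minimum at the reactant end of the path; all energies are electronic, at ωB97M-V/def2-TZVP//B3LYP-D3(BJ)/def2-SVP in the gas phase. Eight of ten barriers of the card lie between 27.7 kcal/mol and 30.5 kcal/mol; the median is 29.3 kcal/mol. Estimating each member by the median of all the others gives a mean absolute error of 0.9 kcal/mol, and 85% of the members come out within two kcal/mol. The card's estimate for this reaction, made without it, comes to 29.3 kcal/mol. Calculated, this reaction's barrier is 29.2 kcal/mol. This reaction's barrier falls inside the span of eight of ten of the card's barriers. By 0.1 kcal/mol the estimate is too high: a miss smaller than the card's mean error, 0.9 kcal/mol. At the saddle point, for Si3-O1 the card's middle eight tenths run from 1.81 Å to 1.89 Å, the card's estimate is 1.84 Å, the calculated length 1.86 Å; for Si3-C8 the card's middle eight tenths run from 2.04 Å to 2.09 Å, the card's estimate is 2.06 Å, the calculated length 2.07 Å.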